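At the saddle point of the step `F[C:3]([CH:4]=[CH2:9])=[CH2:6].O=[N+]([O-])/[CH:2]=[CH:5]/C(F)(F)F>>O=[N+]([O-])[C@@H:2]1[CH2:6][C:3](F)=[CH:4][CH2:9][C@H:5]1C(F)(F)F`, the ring in which the bonds change holds six atoms: C6, C3, C4, C9, C5 and C2. As drawn, from left to right, this step is a Diels-Alder reaction. In the drawn structures, the fluorine of `[CH2:9]=[CH:4][C:3](=[CH2:6])F` stands on C3, while `O=[N+]([O-])/[CH:2]=[CH:5]/C(F)(F)F` carries its nitro group on C2 and its trifluoromethyl group on C5. Two bonds form, C9-C5 and C6-C2. C3-C6, C9-C4 and C5-C2 each drop to a single bond, and C4-C3 rises to a double bond. The transition state is endo, with the nitro group as the reference group.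

The saddle point and the minima on both sides were optimised at B3LYP-D3(BJ)/def2-SVP in the gas phase, and every other level here is a single point on those structures. How high is the barrier at each level? And how far does each value lie from the one at the level of the geometry?

The level is B3LYP-D3(BJ)/def2-SVP in the gas phase, the energies are given in electronic energy and a barrier is counted from the separated molecules, unless something else is named. For the saddle point so located, the calculation finds a barrier that comes to 6.4 kcal/mol in electronic energy above the separated molecules at B3LYP-D3(BJ)/def2-SVP in the gas phase. A single point with another basis set returns a barrier that comes to 6.0 kcal/mol in electronic energy above the separated molecules at B3LYP-D3(BJ)/6-31G(d)//B3LYP-D3(BJ)/def2-SVP in the gas phase. Changing the functional on the original basis set yields a barrier that comes to 5.0 kcal/mol in electronic energy above the separated molecules at PBE0-D3(BJ)/def2-SVP//B3LYP-D3(BJ)/def2-SVP in the gas phase. Two further levels differ from the level of the geometry in functional and in basis set alike. One of them assigns this saddle point a barrier that comes to 13.9 kcal/mol in electronic energy above the separated molecules at ωB97M-V/def2-TZVP//B3LYP-D3(BJ)/def2-SVP in the gas phase. The other assigns it a barrier that comes to 13.2 kcal/mol in electronic energy above the separated molecules at ωB97X-D/6-311+G(d,p)//B3LYP-D3(BJ)/def2-SVP in the gas phase.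

What separates the two ends of the step, the open partners and the closed ring? The calculation gives a -54.3 kcal/mol reaction energy in electronic energy between the separate, relaxed molecules of the two sides at B3LYP-D3(BJ)/def2-SVP in the gas phase. With the other basis set, the value is a -53.1 kcal/mol reaction energy in electronic energy between the separate, relaxed molecules of the two sides at B3LYP-D3(BJ)/6-31G(d)//B3LYP-D3(BJ)/def2-SVP in the gas phase. The next level in the same sequence returns a -64.5 kcal/mol reaction energy in electronic energy between the separate, relaxed molecules of the two sides at PBE0-D3(BJ)/def2-SVP//B3LYP-D3(BJ)/def2-SVP in the gas phase. The two remaining levels follow, starting with a -53.7 kcal/mol reaction energy in electronic energy between the separate, relaxed molecules of the two sides at ωB97M-V/def2-TZVP//B3LYP-D3(BJ)/def2-SVP in the gas phase. The sequence closes with a -55.3 kcal/mol reaction energy in electronic energy between the separate, relaxed molecules of the two sides at ωB97X-D/6-311+G(d,p)//B3LYP-D3(BJ)/def2-SVP in the gas phase.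

Now the barriers once more, each beside the value at the level of the geometry, in the same sequence. With the basis set changed, set against B3LYP-D3(BJ)/def2-SVP, B3LYP-D3(BJ)/6-31G(d)//B3LYP-D3(BJ)/def2-SVP moves the barrier, counted from the separated molecules, by 0.4 kcal/mol: the two values count as about the same; both barriers are in electronic energy in the gas phase. With the functional changed on the original basis set, set against B3LYP-D3(BJ)/def2-SVP, PBE0-D3(BJ)/def2-SVP//B3LYP-D3(BJ)/def2-SVP lowers the barrier, counted from the separated molecules, by 1.4 kcal/mol; both barriers are in electronic energy in the gas phase. For the third level in the sequence, set against B3LYP-D3(BJ)/def2-SVP, ωB97M-V/def2-TZVP//B3LYP-D3(BJ)/def2-SVP raises the barrier, counted from the separated molecules, by 7.5 kcal/mol; both barriers are in electronic energy in the gas phase. For the fourth, set against B3LYP-D3(BJ)/def2-SVP, ωB97X-D/6-311+G(d,p)//B3LYP-D3(BJ)/def2-SVP raises the barrier, counted from the separated molecules, by 6.8 kcal/mol; both barriers are in electronic energy in the gas phase.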